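At the reactant end of the path stands a ring that carries a methyl group and a cyclopropyl group. The ring has four members, one of them an oxygen atom. The whole step as drawn is `C[C:9]1=[CH:3][C@@H:2](C2CC2)[O:5]1>>C[C:9](/[CH:3]=[CH:2]/C1CC1)=[O:5]`. As drawn, from left to right, this step is a four-electron ring opening of a 2H-oxete.

Which atoms sit where at the start? The ring runs from O5 through C9 and C3 to C2 and back to O5. C9 bears the methyl group and is joined to C3 by the double bond of the ring. C2 bears the cyclopropyl group and a hydrogen atom, and it is the stereocentre of the reactant. On the right of the arrow the ring is gone. A chain runs from the methyl group through C9 and C3 to C2, with the cyclopropyl group on C2 and O5 on C9 alone. The double bond in the middle of that chain is drawn trans.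

What must change to get from one drawing to the other? O5-C2 breaks. O5-C9 rises to a double bond. C3-C2 rises to a double bond. C9-C3 drops to a single bond. No bond forms between atoms that were apart, and the other three bonds named stay between the same atoms. No bond of the methyl group or of the cyclopropyl group is among those that change, and C3 keeps its hydrogen atom. The drawings alone leave open how high the passage lies and where along it the transition state stands. Those questions go to the calculation.

Does the path stop anywhere between the ring and the open chain, or does it run through in a single passage? The path runs in one stage.

How does the breaking bond look as the energy comes close to its top? Two conventions are needed to read it. Unless something else is named, an energy here is an electronic energy at B3LYP-D3(BJ)/def2-SVP in the gas phase, and a barrier is counted from the minimum at the reactant end of the path. By bond order is meant the Wiberg bond order in the IAO basis. 52% into the stretch of the path in which the bonds change, the electronic energy at B3LYP-D3(BJ)/def2-SVP in the gas phase stands at 19.8 kcal/mol above the minimum at the reactant end of the path; O5-C2 is 1.96 Å long (bond order 0.52).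

Where on the path stands the top itself? The transition state lies at 54% of the stretch of the path in which the bonds change. Judged by how far the bond changes have come, the transition state is central.

And where does the breaking bond stand against that place? O5-C2 reaches half of its change at 55% of the stretch of the path in which the bonds change.

How high is that transition state above the ring? The calculation finds a barrier in electronic energy above the minimum at the reactant end of the path at B3LYP-D3(BJ)/def2-SVP in the gas phase that comes to 19.8 kcal/mol. Right beside it stands a barrier in electronic energy above the minimum at the reactant end of the path at ωB97M-V/def2-TZVP//B3LYP-D3(BJ)/def2-SVP in the gas phase that comes to 22.5 kcal/mol.

What is left of O5-C2 where the stretch of bond change comes to its close, and how much energy lies ahead of the chain? 100% into the stretch of the path in which the bonds change, the electronic energy at B3LYP-D3(BJ)/def2-SVP in the gas phase stands at 6.7 kcal/mol above the minimum at the reactant end of the path; O5-C2 is 2.29 Å long (bond order 0.11). At 100% of that stretch the path is not yet at its end: the energy there lies 36.3 kcal/mol above the minimum at the product end of the path. The whole step carries a reaction energy of -29.6 kcal/mol in electronic energy between the minima at the two ends of the path at B3LYP-D3(BJ)/def2-SVP in the gas phase.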